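The forecaster had only the drawings to go on: the two structures, the bonds that change, the level and the medium. It could see no number of the calculation, so no energy, no length and no bond order. The step is written `C[C@@H:4]([CH:1]=O)[C@@H:5](C)[CH:2]=O>>C[C@H:4]([CH:2]=O)[C@H:5](C)[CH:1]=O`. Read as any scheme on the board, C4 and C5 are bonded to each other, and each carries a methyl group and a formyl group. The aldehyde carbons are C1 and C2. C1 starts on C4, and C2 starts on C5. The bonds C4-C1 and C5-C2 break, while C5-C1 and C4-C2 form. The two formyl groups therefore swap places across the carbon-carbon bond between C4 and C5, and the methyl groups stay where they are.

The forecaster reasoned that reactant and product were mirror images. It concluded that symmetry would place the transition state at the midpoint of the path and make it central. The forecaster pictured four bonds partly made and partly broken at once in a four-centre arrangement. It thought the carbonyl carbons should migrate more easily than plain alkyl groups. It judged that this help would be outweighed by the four-centre arrangement, and it fixed its barrier from there. The forecaster expected the forming C4-C2 and the breaking C5-C2 to be equal in length. Each should be stretched beyond a normal single bond and stay short of separation.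

Now to the calculation. Unless something else is named, an energy here is an electronic energy at ωB97M-V/def2-TZVP on geometries from B3LYP-D3(BJ)/def2-SVP in the gas phase, and a barrier is counted from the minimum at the reactant end of the path. The overall balance of the step is a reaction energy in electronic energy between the minima at the two ends of the path at ωB97M-V/def2-TZVP//B3LYP-D3(BJ)/def2-SVP in the gas phase that comes to 0.0 kcal/mol. How high is the climb? The calculation gives an 89.2 kcal/mol barrier in electronic energy above the minimum at the reactant end of the path at ωB97M-V/def2-TZVP//B3LYP-D3(BJ)/def2-SVP in the gas phase. The blind forecast of 55.0 kcal/mol for the barrier in electronic energy above the minimum at the reactant end of the path at ωB97M-V/def2-TZVP//B3LYP-D3(BJ)/def2-SVP in the gas phase was 34.2 kcal/mol too low.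

What about the geometry? The optimised structures carry C5-C2 at 1.52 Å at the reactant end of the path and C4-C1 at 1.52 Å. On the other side of the mirror stand C5-C1 at 1.52 Å at the product end of the path and C4-C2 at 1.52 Å. Next comes the top of the path, where the reacting atoms form a ring of four atoms. The computed geometry there has C4-C2 at 1.71 Å at the transition state. The forecast of 2.05 Å for C4-C2 was 0.34 Å too long. The neighbouring bond at C2 is C5-C2 at 1.70 Å. The forecast of 2.05 Å for C5-C2 was 0.35 Å too long. Across the ring stand C5-C1 at 1.71 Å and C4-C1 at 1.70 Å.

How far have the bonds come at that point? Bond orders are Wiberg bond orders in the IAO basis and charges are IAO charges, at B3LYP-D3(BJ)/def2-SVP. The ring holds a bond order of 0.59 for C5-C1 at the transition state and a bond order of 0.60 for C5-C2. Along the path the bonds change in one stage. Along the path C4-C2 and C5-C1 change together, and along the path C5-C2 and C4-C1 change together. In terms of progress, C5-C1 stands at 60% of its change in bond order at the transition state, and C5-C2 stands at 39% of its change in bond order. On average the four forming and breaking bonds stand at 50% of their change in bond order, and the computed structure has a synchronicity of 0.86 at the transition state. The blind forecast that the transition state would be central holds: this is a central transition state.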